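`C[BH-:1](C)[N+:9](C1CCC1)=[CH2:8]`

H1-C8 forms and B1-H1 breaks in `C[BH-:1](C)[N+:9](C1CCC1)=[CH2:8]>>C[B:1](C)[N:9](C1CCC1)[CH3:8]`. As drawn, from left to right, this step is a hydride shift from boron to carbon in the Lewis adduct of a borane and an imine. The step starts from the Lewis adduct of the borane and the imine, and the B-N bond stays; the saddle point and the path are computed here for that adduct alone, in the gas phase. On the left stands one molecule, with a formal minus charge on B1, a formal plus charge on N9 and a cyclobutyl group on N9. B1 carries H1 and two methyl groups. C8 is a methylene end with two hydrogens of its own, double-bonded to N9. B1 and C8 are both bonded to N9, so H1 passes from one end of a three-atom chain to the other. On the right stands one molecule too, an isomer of the left-hand one, with no formal charges. H1-C8 is the new bond, so C8 is now a methyl group on N9. B1-H1 is lost, and B1 is left with three bonds. C8-N9 drops to a single bond. N9 has three single bonds on the right, and its formal plus charge is gone, as is the formal minus charge on B1. Each reaction energy is the difference between the reactant and the product, each at its lowest located minimum: what the product side has, less what the reactant side has; energies, geometries and harmonic frequencies alike come from B3LYP-D3(BJ)/def2-SVP, gas phase; the class is one in which one molecule becomes another. In electronic energy the reaction energy is -35.0 kcal/mol, with zero-point energy -33.6 kcal/mol: this step's correction comes to +1.4 kcal/mol. Every vibration keeps some energy even at absolute zero, its zero-point energy; no molecule is gained or lost here, so the correction reflects stiffer or softer vibrations, not more or fewer of them. Over all 14,077 computed steps in which one molecule becomes another, whatever their class, none larger than 26 non-hydrogen atoms, the corrections centre on a median of 0.0 kcal/mol, with four in five between -0.9 kcal/mol and +1.8 kcal/mol; for a step whose class is not counted, that gives: the electronic reaction energy as it stands, margin 1.8 kcal/mol. In this class by itself 90 steps are counted: a median correction of +1.8 kcal/mol, with four in five from +1.1 kcal/mol to +2.8 kcal/mol; the step told here stands inside that range. With the class known, add 1.8 kcal/mol to a further step's electronic reaction energy to get the one with zero-point energy, with a margin of 1.0 kcal/mol (how far that range reaches from its median); the margins told here describe the correction's spread, not the reaction energy's accuracy. Here the rule by the count of molecules leaves -35.0 kcal/mol as it stands, and the calculation gives -33.6 kcal/mol: a gap of 1.4 kcal/mol, inside that rule's margin of 1.8 kcal/mol. The class's rule, worked likewise: -35.0 kcal/mol plus 1.8 kcal/mol gives -33.2 kcal/mol, 0.4 kcal/mol from the computed -33.6 kcal/mol, inside the class's margin of 1.0 kcal/mol; of the two the class's rule lands nearer.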